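`N#Cc1cccc([C:6]#[N+:9][CH2-:4])c1.c1coc([C:2]#[N:1])n1`

Let us start with the two molecules as drawn on the board. In the first, a benzene ring carries a cyano group and, at the position meta to it, C6. That carbon is triply bonded to N9, which bears a formal positive charge, and N9 holds C4, a methylene end with a formal negative charge. In the second, a five-membered ring containing oxygen and nitrogen carries a cyano group on the ring carbon that stands between those two heteroatoms. The atoms of that cyano group are C2 and N1.

Here is the reaction we are looking at: `N#Cc1cccc([C:6]#[N+:9][CH2-:4])c1.c1coc([C:2]#[N:1])n1>>N#Cc1cccc([C:6]2=[N:9][CH2:4][N:1]=[C:2]2c2ncco2)c1`.

Two bonds form, C6-C2 and C4-N1. The C2-N1 and C6-N9 bonds are drawn triple on the left and double on the right. The product carries a new five-membered ring, with the two aryl-type rings hanging from neighbouring carbons.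

The step drawn here, read from left to right, is a 1,3-dipolar cycloaddition of a nitrile ylide to a cyano group.

We have three questions for the board. How high is the saddle point? Which of several numbers do we call the barrier? And where does the step lead?

We begin with the bare electronic energy. What follows is electronic energy at ωB97M-V/def2-TZVP on geometries from B3LYP-D3(BJ)/def2-SVP in the gas phase, with each barrier counted from the separated molecules, wherever nothing else is named. The two molecules meet a barrier that comes to 3.6 kcal/mol in electronic energy above the separated molecules at ωB97M-V/def2-TZVP//B3LYP-D3(BJ)/def2-SVP in the gas phase.

Now we let the vibrations in. The saddle point then stands at a barrier that comes to 4.5 kcal/mol in electronic energy with zero-point energy above the separated molecules at ωB97M-V/def2-TZVP//B3LYP-D3(BJ)/def2-SVP in the gas phase.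

Thermal terms are the next thing to bring onto the board. The step now faces a barrier that comes to 4.3 kcal/mol in enthalpy above the separated molecules at ωB97M-V/def2-TZVP//B3LYP-D3(BJ)/def2-SVP in the gas phase.

We turn from there to free energy. The same saddle point carries a barrier that comes to 17.2 kcal/mol in free energy (harmonic, 1 atm) above the separated molecules at ωB97M-V/def2-TZVP//B3LYP-D3(BJ)/def2-SVP in the gas phase. Seen from the electronic energy, the barrier, counted from the separated molecules, rises by 13.6 kcal/mol when free energy (harmonic, 1 atm) takes the place of electronic energy at B3LYP-D3(BJ)/def2-SVP in the gas phase.

Then we come to the soft vibrations. The treatment of low modes after Grimme gives each vibration an entropy between that of a harmonic oscillator and that of a free rotor, closer to the rotor the softer the vibration, while zero-point energy and enthalpy stay harmonic. With that treatment the step stands at a barrier that comes to 18.4 kcal/mol in free energy (low modes after Grimme, 1 atm) above the separated molecules at ωB97M-V/def2-TZVP//B3LYP-D3(BJ)/def2-SVP in the gas phase.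

The standard state is the last thing we vary. With harmonic vibrations we write a barrier that comes to 15.3 kcal/mol in free energy (harmonic, 1 M) above the separated molecules at ωB97M-V/def2-TZVP//B3LYP-D3(BJ)/def2-SVP in the gas phase. With the low modes after Grimme we write a barrier that comes to 16.5 kcal/mol in free energy (low modes after Grimme, 1 M) above the separated molecules at ωB97M-V/def2-TZVP//B3LYP-D3(BJ)/def2-SVP in the gas phase.

Now for where the step leads. The ring closes with a reaction energy that comes to -60.2 kcal/mol in electronic energy between the minima at the two ends of the path at ωB97M-V/def2-TZVP//B3LYP-D3(BJ)/def2-SVP in the gas phase. We also note a reaction energy that comes to -54.4 kcal/mol in electronic energy between the minima at the two ends of the path at B3LYP-D3(BJ)/def2-SVP in the gas phase.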